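How high is the barrier of the step below at each of five levels of theory, on a single set of optimised structures?

The ring in which the bonds change, at the saddle point of `N#Cc1cccc(C[N+:2]([B-:5](F)(F)[CH2:9][CH:7]=[CH2:4])=[CH2:8])c1>>N#Cc1cccc(C[N:2]([B:5](F)F)[CH2:8][CH2:4][CH:7]=[CH2:9])c1`, holds six atoms: C4, C7, C9, B5, N2 and C8. At the saddle point these six atoms lie roughly as in the boat form of cyclohexane. As drawn, from left to right, this step is a transfer of the allyl group from boron to the imine carbon within the adduct of an allylborane with an imine, over a ring of six, giving an aminoborane.

The drawn structures tell which bonds have to change. In the reactant, B5 carries two fluorines, the formal negative charge and the allyl chain through C9, while N2 carries the formal positive charge, the benzyl group with its cyano substituent and a double bond to C8. The C4-C8 bond forms and C9-B5 breaks. C4-C7 drops to a single bond, C7-C9 rises to a double bond, and N2-C8 drops to a single bond. In the product, N2 carries B5, C8 and the benzyl group, and the chain of C8, C4, C7 and C9 ends in a double bond.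

The saddle point and the minima on both sides were optimised at B3LYP-D3(BJ)/def2-SVP, and every other level here is a single point on those structures. What does each of the other levels do to the barrier, and how high is the barrier at each? What is the reaction energy at each level?

For all that comes next, the level is B3LYP-D3(BJ)/def2-SVP in the gas phase, the energies are given in electronic energy and a barrier is counted from the reactant at its lowest located minimum, unless something else is named. With the basis set kept, from B3LYP-D3(BJ)/def2-SVP to B3LYP/def2-SVP//B3LYP-D3(BJ)/def2-SVP the barrier, counted from the reactant at its lowest located minimum, rises by 4.6 kcal/mol; both barriers are in electronic energy in the gas phase. Changing the basis set alone, from B3LYP-D3(BJ)/def2-SVP to B3LYP-D3(BJ)/def2-TZVP//B3LYP-D3(BJ)/def2-SVP the barrier, counted from the reactant at its lowest located minimum, rises by 1.8 kcal/mol; both barriers are in electronic energy in the gas phase. Next is a level with a different functional and a different basis set: from B3LYP-D3(BJ)/def2-SVP to M06-2X/6-311+G(d,p)//B3LYP-D3(BJ)/def2-SVP the barrier, counted from the reactant at its lowest located minimum, rises by 3.4 kcal/mol; both barriers are in electronic energy in the gas phase. The series closes with one further functional: from B3LYP-D3(BJ)/def2-SVP to ωB97X-D/def2-TZVP//B3LYP-D3(BJ)/def2-SVP the barrier, counted from the reactant at its lowest located minimum, rises by 4.3 kcal/mol; both barriers are in electronic energy in the gas phase.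

As for the barriers themselves, level after level on the same structures (the saddle point and the minima on both sides, from B3LYP-D3(BJ)/def2-SVP), the barrier in electronic energy above the reactant at its lowest located minimum in the gas phase reads 10.6 kcal/mol at B3LYP-D3(BJ)/def2-SVP, 15.2 kcal/mol at B3LYP/def2-SVP, 12.4 kcal/mol at B3LYP-D3(BJ)/def2-TZVP, 14.0 kcal/mol at M06-2X/6-311+G(d,p) and 14.9 kcal/mol at ωB97X-D/def2-TZVP.

Now the reaction energies, for the step from `C=CC[B-](F)(F)[N+](=C)Cc1cccc(C#N)c1` to `C=CCCN(Cc1cccc(C#N)c1)B(F)F`. The calculation assigns this step a reaction energy of -25.5 kcal/mol between the reactant and the product, each at its lowest located minimum, in electronic energy at B3LYP-D3(BJ)/def2-SVP in the gas phase. Beside it stand a reaction energy of -23.8 kcal/mol between the reactant and the product, each at its lowest located minimum, in electronic energy at B3LYP/def2-SVP//B3LYP-D3(BJ)/def2-SVP in the gas phase and a reaction energy of -24.5 kcal/mol between the reactant and the product, each at its lowest located minimum, in electronic energy at B3LYP-D3(BJ)/def2-TZVP//B3LYP-D3(BJ)/def2-SVP in the gas phase. The remaining two levels give a reaction energy of -25.3 kcal/mol between the reactant and the product, each at its lowest located minimum, in electronic energy at M06-2X/6-311+G(d,p)//B3LYP-D3(BJ)/def2-SVP in the gas phase and a reaction energy of -27.1 kcal/mol between the reactant and the product, each at its lowest located minimum, in electronic energy at ωB97X-D/def2-TZVP//B3LYP-D3(BJ)/def2-SVP in the gas phase.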